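Question: for the reaction below, what is each molecule, which bonds between labelled atoms are new on the product side and which are gone, and what sits at the reacting atoms?

Read from the drawing `O=[S@:3]1[CH2:5][C:2](Oc2ccccc2)=[CH:1][CH2:4][O:6]1>>O=[S:3]=[O:6].c1ccc(O[C:2](=[CH2:5])[CH:1]=[CH2:4])cc1`, a phenoxy group sits on C2, next to the methylene carbon C5, and an oxygen outside the ring is doubly bonded to S3. As drawn, from left to right, this step is a retro-hetero-Diels-Alder loss of sulfur dioxide from a sultine to a diene.

The sultine `O=[S@:3]1[CH2:5][C:2](Oc2ccccc2)=[CH:1][CH2:4][O:6]1` is a ring of six atoms, S3, C5, C2, C1, C4 and O6, with a double bond between C2 and C1. C4 is a second methylene carbon, and it carries the ring oxygen O6. S3 is drawn with a defined configuration in the reactant. On the product side stand two molecules: sulfur dioxide `O=[S:3]=[O:6]`, which holds S3, O6 and the oxygen from outside the ring, and the open-chain diene `[CH2:4]=[CH:1][C:2](=[CH2:5])Oc1ccccc1`, which holds the four carbons and the phenoxy group on C2. The defined configuration at S3 is gone in `O=[S:3]=[O:6]`. Two bonds break: C5-S3 and C4-O6. The drawing has no new bond between atoms that were unbonded in the reactant. C5-C2 rises to a double bond, and C1-C4 rises to a double bond. O6-S3 rises to a double bond. C2-C1 drops to a single bond.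

The two reaction energies told here are taken between the separate, relaxed molecules of the two sides, as the product side's energy less the reactant side's; everything here is at B3LYP-D3(BJ)/def2-SVP in the gas phase, the geometries and harmonic frequencies too; the class is one in which one molecule becomes two; each species counts as an ideal gas at 1 atm, 298.15 K. This step has an electronic reaction energy of 16.7 kcal/mol; in free energy it stands at -0.9 kcal/mol: a correction of -17.6 kcal/mol. -14.9 kcal/mol is the entropy term by itself: splitting one molecule into two trades vibration for translation and rotation; beside the entropy term stands -2.7 kcal/mol of zero-point energy and thermal enthalpy. Leaving the class aside and counting all 8,144 computed steps in which one molecule becomes two, none larger than 24 non-hydrogen atoms, the median correction is -15.1 kcal/mol, four in five from -17.1 kcal/mol to -13.3 kcal/mol; so a step of no known class is estimated by its electronic reaction energy less 15.1 kcal/mol, with 2.0 kcal/mol as the margin. The margin is too narrow for some kinds of splitting, though, which take off about 18 kcal/mol. -16.3 kcal/mol is the median correction of 326 counted steps of this one class; four in five of them lie from -17.0 kcal/mol to -15.7 kcal/mol; the step told here stands under that range. For a further step of the class: take 16.3 kcal/mol off its electronic reaction energy to obtain the one in free energy; margin 0.7 kcal/mol, as far as that range reaches from the median; the margins told here describe the correction's spread, not the reaction energy's accuracy. On this step the coarser rule gives 1.6 kcal/mol against -0.9 kcal/mol computed: 2.5 kcal/mol apart, outside the coarser rule's margin of 2.0 kcal/mol. The class's rule yields 16.7 kcal/mol less 16.3 kcal/mol, that is 0.4 kcal/mol, and leaves 1.3 kcal/mol to the computed -0.9 kcal/mol: outside the class's margin of 0.7 kcal/mol; of the two the class's rule lands nearer. The def2-SVP basis is too small for the bonds of oxidised sulfur. This step's electronic reaction energy is better taken from ωB97M-V/def2-TZVP, which on the same geometries gives +9.5 kcal/mol.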